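`C[C:8](C)([C:1]#N)[C@:9](C)(O)[CH:6]=O`

Student: How far does the barrier of this fragmentation depend on the level at which it is evaluated?

Tutor: Begin with the ring of atoms in which the bonds change. At the saddle point the reacting atoms C1, C8, C9 and C6 form a ring of four. Look at the reactant `C[C:8](C)([C:1]#N)[C@:9](C)(O)[CH:6]=O` to see where they stand. C8 carries two methyl groups and the cyano carbon C1. Its neighbour C9 carries a methyl group, a hydroxyl group and the aldehyde carbon C6. The whole step is `C[C:8](C)([C:1]#N)[C@:9](C)(O)[CH:6]=O>>C[C:8](C)=[C:9](C)O.N#[C:1][CH:6]=O`. C8-C1 breaks and C9-C6 breaks, which frees the cyano group and the formyl group from the chain. C6-C1 forms and joins these two groups into `N#CC=O`. C9-C8 rises to a double bond, and what is left of the chain is the enol `CC(C)=C(C)O`. So two bonds break, one bond forms, and one molecule gives two.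

The structures tell us which bonds change. They leave open how high the saddle point lies, and what each level makes of that height. Here a convention is needed: unless something else is named, an energy here is an electronic energy at B3LYP-D3(BJ)/def2-SVP in the gas phase, and a barrier is counted from the minimum at the reactant end of the path. The saddle point and the minima on both sides of it were optimised at B3LYP-D3(BJ)/def2-SVP, and every other level is a single point on those geometries.

What does the geometry's own level give? The climb comes out as a barrier in electronic energy above the minimum at the reactant end of the path at B3LYP-D3(BJ)/def2-SVP in the gas phase that comes to 67.8 kcal/mol. The products' end of the path is reached with a 23.5 kcal/mol reaction energy in electronic energy between the minima at the two ends of the path at B3LYP-D3(BJ)/def2-SVP in the gas phase.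

Now the other levels, one name after another. For the level without the dispersion term, in electronic energy in the gas phase, the change from B3LYP-D3(BJ)/def2-SVP to B3LYP/def2-SVP//B3LYP-D3(BJ)/def2-SVP moves the barrier, counted from the minimum at the reactant end of the path, by 0.1 kcal/mol, which counts as about the same. Next, in electronic energy in the gas phase, the change from B3LYP-D3(BJ)/def2-SVP to M06-2X/def2-TZVP//B3LYP-D3(BJ)/def2-SVP raises the barrier, counted from the minimum at the reactant end of the path, by 5.3 kcal/mol. With this level comes a 28.1 kcal/mol reaction energy in electronic energy between the minima at the two ends of the path at M06-2X/def2-TZVP//B3LYP-D3(BJ)/def2-SVP in the gas phase. For the remaining level, in electronic energy in the gas phase, the change from B3LYP-D3(BJ)/def2-SVP to ωB97M-V/def2-TZVP//B3LYP-D3(BJ)/def2-SVP raises the barrier, counted from the minimum at the reactant end of the path, by 4.3 kcal/mol. Its single points yield a 29.2 kcal/mol reaction energy in electronic energy between the minima at the two ends of the path at ωB97M-V/def2-TZVP//B3LYP-D3(BJ)/def2-SVP in the gas phase.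

How do the four barriers stand side by side? In the calculation, with the saddle point and the minima on both sides kept as optimised at B3LYP-D3(BJ)/def2-SVP, the barrier in electronic energy above the minimum at the reactant end of the path in the gas phase comes to 67.8 kcal/mol at B3LYP-D3(BJ)/def2-SVP, 67.7 kcal/mol at B3LYP/def2-SVP, 73.1 kcal/mol at M06-2X/def2-TZVP and 72.0 kcal/mol at ωB97M-V/def2-TZVP.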